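A: Take the reactant end of the path, `CC[N+:4]([B-:8](F)(F)[CH2:3][CH:2]=[CH2:9])=[C:6](C)C`. B8 carries two fluorines, N4 and an allyl chain bonded through C3. In that chain C2 carries one hydrogen and stands between C3 and the terminal methylene C9, with a double bond from C2 to C9. N4 carries an ethyl group and a double bond to C6, and C6 bears two methyl groups. The formal charges stand on B8, minus, and on N4, plus.

B: And the other end?

A: The product is `CC[N:4]([B:8](F)F)[C:6](C)(C)[CH2:9][CH:2]=[CH2:3]`. C6 now bears two methyl groups, N4 and C9, and B8 keeps N4 and its two fluorines. The drawing has no formal charges there.

B: Which bonds differ between the two drawings?

A: C9-C6 forms and C3-B8 breaks. C2-C3 rises to a double bond. C9-C2 drops to a single bond, and so does N4-C6. B8-N4 is drawn as a single bond at both ends.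

B: So the atoms involved run in a loop?

A: Yes: C6, C9, C2, C3, B8 and N4, six atoms.

B: What do we call this step?

A: The step drawn here, read from left to right, is a transfer of the allyl group from boron to the imine carbon within the adduct of an allylborane with an imine, over a ring of six, giving an aminoborane.

B: And what stands behind the numbers along the way?

A: The setting, unless another is named: electronic energy, B3LYP-D3(BJ)/def2-SVP, the gas phase, with a barrier measured from the minimum at the reactant end of the path. By bond order is meant the Wiberg bond order in the IAO basis, by charge the IAO charge.

B: Which bonds do we watch on the climb?

A: C9-C6 and C3-B8. Once 24% of the stretch of the path in which the bonds change lies behind, the electronic energy at B3LYP-D3(BJ)/def2-SVP in the gas phase has come to 14.4 kcal/mol above the minimum at the reactant end of the path; C9-C6 measures 2.44 Å (bond order 0.13), C3-B8 measures 1.75 Å (0.74).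

B: Where does the transition state lie?

A: 47% of the stretch of the path in which the bonds change lies before the transition state. In the calculation the ring of the reacting atoms at that saddle point is a boat.

B: How high is the barrier?

A: The climb comes out as a 20.6 kcal/mol barrier at B3LYP-D3(BJ)/def2-SVP in the gas phase, in electronic energy, above the minimum at the reactant end of the path. Beside it stands a 26.0 kcal/mol barrier at ωB97M-V/def2-TZVP//B3LYP-D3(BJ)/def2-SVP in the gas phase, in electronic energy, above the minimum at the reactant end of the path.

B: Is the transition state early, central or late?

A: At the transition state the two forming and breaking bonds stand, on average, at 45% of their change in bond order; under 40% counts as early and over 60% as late, so it is central; the per cent of the stretch measures something else, the place on the way. The path has a single stage.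

B: And where do C9-C6 and C3-B8 stand on the far side of the saddle point?

A: Once 98% of the stretch of the path in which the bonds change lies behind, the electronic energy at B3LYP-D3(BJ)/def2-SVP in the gas phase has come to 1.7 kcal/mol below the minimum at the reactant end of the path; C9-C6 measures 1.61 Å (bond order 0.91), C3-B8 measures 2.55 Å (0.06). The path goes on beyond the point at 98% of that stretch: the energy there is still 11.1 kcal/mol above the minimum at the product end of the path. The calculation gives a reaction energy of -12.8 kcal/mol at B3LYP-D3(BJ)/def2-SVP in the gas phase, in electronic energy, between the minima at the two ends of the path.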